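The bonds to make and break can be read off the drawing, `COCc1cc[c:2](-[c:9]2[n:3][o:5][c:8](=O)[o:1]2)cn1>>COCc1cc[c:2]([N:3]=[C:9]=[O:1])cn1.O=[C:8]=[O:5]`: C2-N3 forms, and C2-C9, N3-O5 and C8-O1 break. As drawn, from left to right, this step is a loss of carbon dioxide from a dioxazolone to an isocyanate (the Lossen type).

Let me walk through the starting material atom by atom. The ring on the right of the drawing has five atoms and carries a carbonyl group. C2 starts out on C9 and ends up on N3, which means the pyridine ring changes its point of attachment. C9 stays on N3 and on O1. C9-O1 rises to a double bond, and that carbon becomes the centre of the isocyanate. O5-C8 rises to a double bond, and C8 leaves with O5 and its carbonyl oxygen as carbon dioxide.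

Before I plan around a step like this, I want one figure: how high is the saddle point? But which figure? When somebody says "the barrier", what kind of energy do they mean, and how far apart do the candidates stand?

Barriers are counted from the reactant at its lowest located minimum; unless something else is named they are given in electronic energy, in the gas phase, at ωB97M-V/def2-TZVP//B3LYP-D3(BJ)/def2-SVP. The calculation arrives at a barrier in electronic energy above the reactant at its lowest located minimum at ωB97M-V/def2-TZVP//B3LYP-D3(BJ)/def2-SVP in the gas phase that comes to 44.6 kcal/mol. That is the bare figure, the one to start from. Zero-point energy comes in next, giving a barrier in electronic energy with zero-point energy above the reactant at its lowest located minimum at ωB97M-V/def2-TZVP//B3LYP-D3(BJ)/def2-SVP in the gas phase that comes to 41.4 kcal/mol. Enthalpy is the next stop, with a barrier in enthalpy above the reactant at its lowest located minimum at ωB97M-V/def2-TZVP//B3LYP-D3(BJ)/def2-SVP in the gas phase that comes to 42.1 kcal/mol.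

The activation figure that enters the rate equation directly is the gap between the saddle point and the starting molecule with all the thermal terms counted in. The harmonic treatment brings a barrier in free energy (harmonic, 1 atm) above the reactant at its lowest located minimum at ωB97M-V/def2-TZVP//B3LYP-D3(BJ)/def2-SVP in the gas phase that comes to 40.2 kcal/mol. Going from electronic energy to free energy (harmonic, 1 atm) at B3LYP-D3(BJ)/def2-SVP in the gas phase lowers the barrier, counted from the reactant at its lowest located minimum, by 4.4 kcal/mol. Switching the standard state brings a barrier in free energy (harmonic, 1 M) above the reactant at its lowest located minimum at ωB97M-V/def2-TZVP//B3LYP-D3(BJ)/def2-SVP in the gas phase that comes to 40.2 kcal/mol. Handling the low modes differently brings a barrier in free energy (low modes after Grimme, 1 atm) above the reactant at its lowest located minimum at ωB97M-V/def2-TZVP//B3LYP-D3(BJ)/def2-SVP in the gas phase that comes to 40.5 kcal/mol. Going from electronic energy to free energy (low modes after Grimme, 1 atm) at B3LYP-D3(BJ)/def2-SVP in the gas phase lowers the barrier, counted from the reactant at its lowest located minimum, by 4.1 kcal/mol. With both choices made, the figure I write in my notebook is a barrier in free energy (low modes after Grimme, 1 M) above the reactant at its lowest located minimum at ωB97M-V/def2-TZVP//B3LYP-D3(BJ)/def2-SVP in the gas phase that comes to 40.5 kcal/mol.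

Now to where the step leads. The path ends with a reaction energy in electronic energy between the minima at the two ends of the path at ωB97M-V/def2-TZVP//B3LYP-D3(BJ)/def2-SVP in the gas phase that comes to -41.0 kcal/mol. The geometry calculation reports a reaction energy in electronic energy between the minima at the two ends of the path at B3LYP-D3(BJ)/def2-SVP in the gas phase that comes to -46.3 kcal/mol.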